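Look at the two partners as drawn. In `FC(F)(F)[C:1]#[N+:7][O-:4]` a trifluoromethyl group sits on C1, and C1 is joined by a triple bond to N7, which carries O4. In `C[C:8](C)=[N:5]C(F)(F)F` two methyl groups sit on C8, and a trifluoromethyl group sits on N5, at the other end of the double bond. Written out, the reaction is `FC(F)(F)[C:1]#[N+:7][O-:4].C[C:8](C)=[N:5]C(F)(F)F>>C[C:8]1(C)[O:4][N:7]=[C:1](C(F)(F)F)[N:5]1C(F)(F)F`. As drawn, from left to right, this step is a 1,3-dipolar cycloaddition of a nitrile oxide to an imine.

What has to change? C1-N5 forms and O4-C8 forms, so a ring of five atoms closes. N5-C8 drops to a single bond, and in the product C1-N7 is drawn as a double bond. How high is the saddle point on the way there? And what do you mean when you say "the barrier", given that one saddle point can carry several numbers?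

Let us fix a convention: the level is ωB97M-V/def2-TZVP//B3LYP-D3(BJ)/def2-SVP in the gas phase and the energies are given in electronic energy, unless something else is named; a barrier is counted from the separated molecules. On that footing the step has an 11.1 kcal/mol barrier in electronic energy above the separated molecules at ωB97M-V/def2-TZVP//B3LYP-D3(BJ)/def2-SVP in the gas phase.

Now keep the saddle point and change the kind of energy. Take zero-point energy next, and you get an 11.7 kcal/mol barrier in electronic energy with zero-point energy above the separated molecules at ωB97M-V/def2-TZVP//B3LYP-D3(BJ)/def2-SVP in the gas phase. Enthalpy comes after that, with an 11.2 kcal/mol barrier in enthalpy above the separated molecules at ωB97M-V/def2-TZVP//B3LYP-D3(BJ)/def2-SVP in the gas phase. What about free energy? The harmonic treatment gives a 25.7 kcal/mol barrier in free energy (harmonic, 1 atm) above the separated molecules at ωB97M-V/def2-TZVP//B3LYP-D3(BJ)/def2-SVP in the gas phase. Give the low modes their own treatment, and the calculation arrives at a 25.9 kcal/mol barrier in free energy (low modes after Grimme, 1 atm) above the separated molecules at ωB97M-V/def2-TZVP//B3LYP-D3(BJ)/def2-SVP in the gas phase.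

The standard state of a free energy for dissolved species is the reference concentration that each species is taken to have, in place of a reference pressure. With that standard state, the harmonic treatment gives a 23.8 kcal/mol barrier in free energy (harmonic, 1 M) above the separated molecules at ωB97M-V/def2-TZVP//B3LYP-D3(BJ)/def2-SVP in the gas phase. The low-mode treatment then gives a 24.0 kcal/mol barrier in free energy (low modes after Grimme, 1 M) above the separated molecules at ωB97M-V/def2-TZVP//B3LYP-D3(BJ)/def2-SVP in the gas phase.

Now hold the geometries still and vary the method. What do the other levels make of the same structures? The barrier in electronic energy above the separated molecules in the gas phase, always with the saddle point and the minima on both sides as optimised at B3LYP-D3(BJ)/def2-SVP, comes to 6.4 kcal/mol at B3LYP-D3(BJ)/def2-SVP, 4.9 kcal/mol at B3LYP-D3(BJ)/6-31G(d), 13.5 kcal/mol at M06-2X/def2-TZVP, 7.1 kcal/mol at PBE0-D3(BJ)/def2-SVP and 11.1 kcal/mol at ωB97M-V/def2-TZVP. Take the changes one at a time. To begin with, in electronic energy in the gas phase, the change from B3LYP-D3(BJ)/def2-SVP to B3LYP-D3(BJ)/6-31G(d)//B3LYP-D3(BJ)/def2-SVP lowers the barrier, counted from the separated molecules, by 1.5 kcal/mol. Next, in electronic energy in the gas phase, the change from B3LYP-D3(BJ)/def2-SVP to M06-2X/def2-TZVP//B3LYP-D3(BJ)/def2-SVP raises the barrier, counted from the separated molecules, by 7.1 kcal/mol. And then, in electronic energy in the gas phase, the change from B3LYP-D3(BJ)/def2-SVP to PBE0-D3(BJ)/def2-SVP//B3LYP-D3(BJ)/def2-SVP moves the barrier, counted from the separated molecules, by 0.7 kcal/mol, which counts as about the same.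

Does a continuum around the molecules shift the saddle point? Start with the polar solvent: going from the gas phase to a conductor-like polarizable continuum model of acetonitrile at B3LYP-D3(BJ)/def2-SVP, in electronic energy, raises the barrier, counted from the separated molecules, by 2.3 kcal/mol. With its second model, going from the gas phase to the SMD (solvation model based on density) continuum model of acetonitrile at B3LYP-D3(BJ)/def2-SVP, in electronic energy, raises the barrier, counted from the separated molecules, by 2.1 kcal/mol. Now the other solvent: going from the gas phase to a conductor-like polarizable continuum model of toluene at B3LYP-D3(BJ)/def2-SVP, in electronic energy, raises the barrier, counted from the separated molecules, by 1.2 kcal/mol. With its second model, going from the gas phase to the SMD (solvation model based on density) continuum model of toluene at B3LYP-D3(BJ)/def2-SVP, in electronic energy, raises the barrier, counted from the separated molecules, by 1.5 kcal/mol.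

Where does the step lead? The step has a reaction energy of -39.8 kcal/mol in electronic energy between the minima at the two ends of the path at ωB97M-V/def2-TZVP//B3LYP-D3(BJ)/def2-SVP in the gas phase. It also has a reaction energy of -33.2 kcal/mol in electronic energy between the minima at the two ends of the path at B3LYP-D3(BJ)/def2-SVP in the gas phase.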